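Notes to self on a four-centre fragmentation. What the forecaster could see: the structures on both sides, the list of bonds that change, and the method to be used. What it lacked: any number at all from the calculation.

The step is `C[O:3][C:8](=O)[NH:5][CH2:7]O>>C[O:3][CH2:7]O.O=[C:8]=[NH:5]`. The reactant `C[O:3][C:8](=O)[NH:5][CH2:7]O` has a methoxy oxygen O3 on the carbonyl carbon C8, the nitrogen N5 beside C8, and a methylene carbon C7 on N5 that also bears a hydroxyl group. Between reactant and products, C7-O3 forms, C7-N5 breaks and C8-O3 breaks. The products are `C[O:3][CH2:7]O` and `[NH:5]=[C:8]=O`. The four reacting atoms O3, C8, N5 and C7 make up a ring of four atoms at the transition state.

Now the forecast, retold. The forecaster reasoned that the hydroxyl group on C7 would help by sharing its lone pair with a C7 that turns positive once C7-N5 stretches. It reasoned that the loss of O3 from C8 would be eased by the nitrogen lone pair and the carbonyl oxygen building up the cumulated unit of the second product. The forecaster argued that overlap in a ring of four atoms would still be poor. It thought that the products would be less stable than the reactant, so the barrier should be well above that of an ordinary addition. The forecaster inferred that a saddle point of such a reaction should look like the products and so be late. It expected C7-N5 to be largely broken there and C8-O3 to be considerably stretched.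

Next, the geometry that the calculation gives. The saddle point shows lengths of 2.18 Å for C7-O3 and 2.41 Å for C7-N5 and 1.49 Å for C8-O3 at the transition state. For the electronic side of the same picture a convention is needed: charges are IAO charges and bond orders are Wiberg bond orders in the IAO basis, at B3LYP-D3(BJ)/def2-SVP on the data set's geometries. The calculation gives C7-N5 with a bond order of 0.24 at the transition state and C7-O3 with a bond order of 0.24. For the carbon-oxygen bond of the carbamate: the bond order of C8-O3 at the transition state, 0.76, is larger than that of C7-N5, 0.24. The bond between nitrogen and carbonyl carbon appears as N5-C8 with a bond order of 1.50 at the transition state. On how far each has come: C7-N5 stands at 76% of its change in bond order, and C8-O3 stands at 27% of its change in bond order. For the new bond, C7-O3 stands at 24% of its change in bond order. As an overall figure, on average the three forming and breaking bonds stand at 42% of their change in bond order. The charges around the ring come out as a charge of 0.15 e on C7, a charge of -0.64 e on N5 and a charge of 0.52 e on C8. The migrating oxygen carries a charge of -0.39 e on O3.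

Now the energies, and the convention comes in front of them: energies are given in electronic energy at B3LYP-D3/TZVP in the gas phase, unless something else is named, and a barrier is counted from the reactant as the data set optimised it on its own. The energies are the RGD1 data set's own, at B3LYP-D3/TZVP; the set assigned the saddle point to this reaction with a trained classifier and reports no path followed from it at a DFT level; bond orders and charges are ours, at B3LYP-D3(BJ)/def2-SVP on the data set's geometries. The calculation gives a 79.4 kcal/mol barrier in electronic energy at B3LYP-D3/TZVP in the gas phase (above the reactant as the data set optimised it on its own). For the balance of the two sides it gives a reaction energy of 26.1 kcal/mol in electronic energy at B3LYP-D3/TZVP in the gas phase (between the molecules of the two sides, each as the data set optimised it on its own). The back reaction faces a reverse barrier of 53.3 kcal/mol in electronic energy at B3LYP-D3/TZVP in the gas phase (above the separate products, each as the data set optimised it on its own).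

Verdicts, item by item. On the height: the blind forecast of 42.0 kcal/mol for the barrier in electronic energy at B3LYP-D3/TZVP in the gas phase (above the reactant as the data set optimised it on its own) came out 37.4 kcal/mol too low. On the breaking bond to nitrogen: the blind forecast of 2.05 Å for C7-N5 at the transition state came out 0.36 Å too short. On the breaking bond at the carbonyl carbon: the forecast of 1.75 Å for C8-O3 came out 0.26 Å too long. On where the saddle point sits: the blind forecast that the transition state would be late does not hold: the saddle point is central.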